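Consider the step `C/[C:8](=[C:7](\[NH2:4])[CH2:9]C)[CH:1](N)O>>C/[C:8]([C-:7]=[NH2+:4])=[C:1](/N)O.C[CH3:9]`, in which one molecule gives two. How high is the barrier, and what is the reaction energy? Barriers are counted from the reactant as the data set optimised it on its own; unless something else is named they are given in electronic energy, in the gas phase, at B3LYP-D3/TZVP. The energies are the RGD1 data set's own, at B3LYP-D3/TZVP; the set assigned the saddle point to this reaction with a trained classifier and reports no path followed from it at a DFT level; bond orders and charges are ours, at B3LYP-D3(BJ)/def2-SVP on the data set's geometries.

What do the drawn structures say? In the reactant C7 carries the amino nitrogen N4 and the ethyl group, whose methylene carbon is C9. C7 is joined by a double bond to C8, and C8 carries a methyl group and C1. C1 holds an amino group, a hydroxyl group and the hydrogen H1.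

Which bonds change? On the product side C9 and its methyl partner appear as ethane, and the new hydrogen on C9 is H1. So C9-C7 breaks, C1-H1 breaks and C9-H1 forms. In the other product the double bond is drawn between C8 and C1 instead of C7 and C8, and C7, left with two neighbours, is drawn with a negative formal charge and is now doubly bonded to a positive N4.

What ring do the reacting atoms make? H1 sits on C1, C1 on C8, C8 on C7 and C7 on C9, and the new bond joins C9 to H1. That closes a ring of five atoms: C1, C8, C7, C9 and H1.

How are the three forming and breaking bonds placed at the saddle point? The geometry there has C9-H1 at 1.37 Å and C9-C7 at 2.49 Å and C1-H1 at 1.32 Å at the transition state.

How far has each bond changed? A word on the measure: the bond orders are of Wiberg's kind, in the IAO basis and the charges are IAO charges, at B3LYP-D3(BJ)/def2-SVP on the data set's geometries. For the hydrogen, C1-H1 stands at 49% of its change in bond order at the transition state, and C9-H1 stands at 48% of its change in bond order. For the ethyl carbon, C9-C7 stands at 69% of its change in bond order. On the two breaking bonds, C9-C7 is further along than C1-H1 at the transition state, because the bond order of C9-C7 at the transition state, 0.31, is smaller than that of C1-H1, 0.47.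

Where does that put the saddle point as a whole? The calculation says that on average the three forming and breaking bonds stand at 56% of their change in bond order at the transition state, and the transition state is central. The same bond orders yield a synchronicity of 0.87 at the transition state.

What has the carbon frame done at that point? The calculation gives C7-C8 with a bond order of 1.62 at the transition state, C1-C8 with a bond order of 1.08 and C7-N4 with a bond order of 1.35.

Where does the charge lie on the atoms between which the hydrogen is shared? The calculation gives C9 with a charge of -0.29 e, H1 with a charge of 0.13 e and C1 with a charge of 0.24 e.

How high is the barrier for this step? The calculation gives a 99.7 kcal/mol barrier in electronic energy at B3LYP-D3/TZVP in the gas phase (above the reactant as the data set optimised it on its own).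

How do the two sides compare in energy? The calculation gives a reaction energy in electronic energy at B3LYP-D3/TZVP in the gas phase (between the molecules of the two sides, each as the data set optimised it on its own) that comes to 30.5 kcal/mol.

What does the way back cost, with ethane adding to the other product? The calculation gives a reverse barrier in electronic energy at B3LYP-D3/TZVP in the gas phase (above the separate products, each as the data set optimised it on its own) that comes to 69.3 kcal/mol.

The answer: a barrier of 99.7 kcal/mol in electronic energy at B3LYP-D3/TZVP in the gas phase (above the reactant as the data set optimised it on its own); a reaction energy of 30.5 kcal/mol in electronic energy at B3LYP-D3/TZVP in the gas phase (between the molecules of the two sides, each as the data set optimised it on its own).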